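`C[C:4]([CH:7]=[CH2:3])=[CH2:2].C[N:8]=[O:1]`

The bonds of this step change within a ring of six atoms at the saddle point: O1, C2, C4, C7, C3 and N8. Four of them come from the diene `[CH2:3]=[CH:7][C:4](=[CH2:2])C`, whose chain runs C2, C4, C7, C3 and carries a methyl group on C4. The other two are the nitrogen and the oxygen of the nitroso compound `C[N:8]=[O:1]`, whose methyl group stands on N8. With labels the step is written `C[C:4]([CH:7]=[CH2:3])=[CH2:2].C[N:8]=[O:1]>>C[C:4]1=[CH:7][CH2:3][N:8](C)[O:1][CH2:2]1`. C3-N8 forms at the unsubstituted end of the chain, and C2-O1 forms at the methylene end next to the methyl-bearing carbon. Within the diene, C3-C7 drops to a single bond, C4-C2 drops to a single bond, and C7-C4 rises to a double bond. N8-O1 drops to a single bond and stays in the product `CC1=CCN(C)OC1` as a link of its ring. The saddle point that was located is the exo one.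

The geometries of the saddle point and of the minima on both sides were optimised at B3LYP-D3(BJ)/def2-SVP; each other level enters as a single point on those geometries. Two questions are then open. By how much does the barrier of this one step differ when another level is taken? And how high is it at each of them?

For the energies that come next, the level is B3LYP-D3(BJ)/def2-SVP in the gas phase and the energies are given in electronic energy, unless something else is named; a barrier is counted from the separated molecules.

The shifts are taken one functional after another, and within each the two basis sets in turn. With the geometry's own functional kept, going from B3LYP-D3(BJ)/def2-SVP to B3LYP-D3(BJ)/def2-TZVP//B3LYP-D3(BJ)/def2-SVP, in electronic energy in the gas phase, raises the barrier, counted from the separated molecules, by 4.0 kcal/mol. For the second functional, going from B3LYP-D3(BJ)/def2-SVP to M06-2X/6-31G(d)//B3LYP-D3(BJ)/def2-SVP, in electronic energy in the gas phase, raises the barrier, counted from the separated molecules, by 6.5 kcal/mol. With the triple-zeta set in its place, going from B3LYP-D3(BJ)/def2-SVP to M06-2X/def2-TZVP//B3LYP-D3(BJ)/def2-SVP, in electronic energy in the gas phase, raises the barrier, counted from the separated molecules, by 10.0 kcal/mol. For the third functional, going from B3LYP-D3(BJ)/def2-SVP to ωB97X-D/def2-SVP//B3LYP-D3(BJ)/def2-SVP, in electronic energy in the gas phase, raises the barrier, counted from the separated molecules, by 5.9 kcal/mol. Finally, going from B3LYP-D3(BJ)/def2-SVP to ωB97X-D/def2-TZVP//B3LYP-D3(BJ)/def2-SVP, in electronic energy in the gas phase, raises the barrier, counted from the separated molecules, by 9.7 kcal/mol.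

These shifts concern this saddle point alone, and nothing in them says which level is the right one. The barriers themselves stand in the same order of levels: on the geometries optimised at B3LYP-D3(BJ)/def2-SVP, the saddle point's and those of the minima on both sides, the barrier in electronic energy above the separated molecules in the gas phase comes to 12.1 kcal/mol at B3LYP-D3(BJ)/def2-SVP, 16.2 kcal/mol at B3LYP-D3(BJ)/def2-TZVP, 18.6 kcal/mol at M06-2X/6-31G(d), 22.2 kcal/mol at M06-2X/def2-TZVP, 18.0 kcal/mol at ωB97X-D/def2-SVP and 21.8 kcal/mol at ωB97X-D/def2-TZVP.

The reaction energies are a separate matter. At the geometry's own level the calculation gives a reaction energy of -37.2 kcal/mol in electronic energy between the separate, relaxed molecules of the two sides at B3LYP-D3(BJ)/def2-SVP in the gas phase. The single point with the same functional yields a reaction energy of -29.9 kcal/mol in electronic energy between the separate, relaxed molecules of the two sides at B3LYP-D3(BJ)/def2-TZVP//B3LYP-D3(BJ)/def2-SVP in the gas phase. The second functional has a reaction energy of -42.2 kcal/mol in electronic energy between the separate, relaxed molecules of the two sides at M06-2X/6-31G(d)//B3LYP-D3(BJ)/def2-SVP in the gas phase. Its other basis set leads to a reaction energy of -37.3 kcal/mol in electronic energy between the separate, relaxed molecules of the two sides at M06-2X/def2-TZVP//B3LYP-D3(BJ)/def2-SVP in the gas phase. The third functional comes with a reaction energy of -41.8 kcal/mol in electronic energy between the separate, relaxed molecules of the two sides at ωB97X-D/def2-SVP//B3LYP-D3(BJ)/def2-SVP in the gas phase. The series closes with a reaction energy of -34.7 kcal/mol in electronic energy between the separate, relaxed molecules of the two sides at ωB97X-D/def2-TZVP//B3LYP-D3(BJ)/def2-SVP in the gas phase.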